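Let us read this case from the drawing. You have `C=[C:2]=[C:3](C)[N:8]=[O:9]`: an allene whose central carbon is C2 and whose substituted end is C3. What sits on C3? A methyl group and the nitroso group, N8 doubly bonded to O9. On the other side of C2 stands a terminal methylene end, which takes no part in the bond changes.

Now look at the product, `C=[C:2]1[O:9][N:8]=[C:3]1C`. It is a ring of four atoms, and the methylene end stays outside it as a double bond on C2. Which bonds have to change for that? C2-O9 forms. C3-C2 drops to a single bond, C3-N8 rises to a double bond, and N8-O9 drops to a single bond. At the saddle point the reacting atoms C2, C3, N8 and O9 form a ring of four atoms.

The saddle point and the minima on both sides of it were optimised at B3LYP-D3(BJ)/def2-SVP; each other level is a single point on those structures. So you have two questions. What does the barrier do when the level is changed? And how high is it at each of the levels?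

Before any energy, the convention: what follows is electronic energy at B3LYP-D3(BJ)/def2-SVP in the gas phase wherever nothing else is named, with each barrier counted from the minimum at the reactant end of the path.

Begin with the dispersion term: at B3LYP-D3(BJ)/def2-SVP, in electronic energy, the D3(BJ) dispersion term moves the barrier, counted from the minimum at the reactant end of the path, by 0.1 kcal/mol, which counts as about the same. Next comes the other level, for which the calculation says that, set against B3LYP-D3(BJ)/def2-SVP, ωB97M-V/def2-TZVP//B3LYP-D3(BJ)/def2-SVP raises the barrier, counted from the minimum at the reactant end of the path, by 1.9 kcal/mol, both in electronic energy in the gas phase.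

And the barriers themselves, in that order of levels? Keeping the structures of the saddle point and of the minima on both sides as B3LYP-D3(BJ)/def2-SVP gave them, the barrier in electronic energy above the minimum at the reactant end of the path in the gas phase is 23.6 kcal/mol at B3LYP-D3(BJ)/def2-SVP, 23.7 kcal/mol at B3LYP/def2-SVP and 25.5 kcal/mol at ωB97M-V/def2-TZVP.

One paragraph remains, for the reaction energies. At the level of the geometry the ring closure shows a -17.4 kcal/mol reaction energy in electronic energy between the minima at the two ends of the path at B3LYP-D3(BJ)/def2-SVP in the gas phase. With the dispersion term left out you find a -17.6 kcal/mol reaction energy in electronic energy between the minima at the two ends of the path at B3LYP/def2-SVP//B3LYP-D3(BJ)/def2-SVP in the gas phase. The third level yields a -20.1 kcal/mol reaction energy in electronic energy between the minima at the two ends of the path at ωB97M-V/def2-TZVP//B3LYP-D3(BJ)/def2-SVP in the gas phase.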